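`CC[S+:9]([CH2:1][CH3:3])[CH-:8]c1ccco1`

Let us begin with what stays the same. Both reactions start at a sulfur, S9, with a formal positive charge, and S9 carries two ethyl groups and a carbon, C8, with a formal negative charge. On the board we draw the 2-furyl case: `CC[S+:9]([CH2:1][CH3:3])[CH-:8]c1ccco1>>[CH2:3]=[CH2:1].CC[S:9][CH2:8]c1ccco1`. Reading across, H3-C8 forms, H3-C3 breaks, C1-S9 breaks, and C3-C1 rises to a double bond. One bond forms and two break in the same step, and `C=C` departs from a neutral sulfide.

What differs is the group on C8. In `CC[S+:9]([CH-:8]c1ccco1)[CH2:1][CH3:3]`, C8 is bonded straight to a carbon of the furan ring; in `CC[S+:9]([CH-:8]CC(C)C)[CH2:1][CH3:3]`, it is bonded to the methylene of the isobutyl group. The change sits directly on an atom that gains a bond, and next to S9, the atom that loses C1-S9. What does this one change do to the barrier? How long are the reacting bonds at each saddle point? Where does each reaction end?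

Before we write a number on the board, here the level is ωB97M-V/def2-TZVP//B3LYP-D3(BJ)/def2-SVP in the gas phase, energies are told in electronic energy and a barrier is measured from the reactant at its lowest located minimum, save where something else is named. Now the pair itself: from the isobutyl member to the 2-furyl member the barrier in electronic energy above the reactant at its lowest located minimum at ωB97M-V/def2-TZVP//B3LYP-D3(BJ)/def2-SVP in the gas phase goes up by 7.4 kcal/mol, from 20.3 kcal/mol to 27.7 kcal/mol.

We draw both saddle points and take the bonds one at a time. For all talk of how far a bond has come, the bond orders are of Wiberg's kind, in the IAO basis, at B3LYP-D3(BJ)/def2-SVP. We start at C8, the atom that carries the group, with the distance from C8 to H3. H3-C8 at the transition state of the 2-furyl member, 1.64 Å, is shorter than that bond at the transition state of the isobutyl member, 1.69 Å. One atom along the chain stands S9, and the bond to ask about there is C1-S9. C1-S9 at the transition state of the 2-furyl member, 2.46 Å, is longer than that bond at the transition state of the isobutyl member, 2.36 Å.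

The remaining bond, H3-C3, stands on C3, at the end of the ethyl group. The two members are about the same in the H3-C3 distance, the mean share of their change in bond order that the three forming and breaking bonds have made and the synchronicity, all at the transition state. And inside each member, how do the bonds compare? We take the 2-furyl member: C1-S9 is further along than H3-C8 at the transition state of the 2-furyl member, and at the transition state of the 2-furyl member, H3-C3 and H3-C8 are about equally far along. We turn to the isobutyl member: at the transition state of the isobutyl member, C1-S9 is further along than H3-C8, and H3-C3 and H3-C8 are about equally far along at the transition state of the isobutyl member. Where on the path do these saddle points stand? The transition state is early in both members.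

Now the end of the step, with the two neutral sulfides and `C=C` apart: the reaction energy in electronic energy between the separate, relaxed molecules of the two sides at ωB97M-V/def2-TZVP//B3LYP-D3(BJ)/def2-SVP in the gas phase for the isobutyl member, -25.9 kcal/mol, is lower than that for the 2-furyl member, -15.5 kcal/mol. For the board, a second pair of barriers: the barrier in electronic energy above the reactant at its lowest located minimum at B3LYP-D3(BJ)/def2-SVP in the gas phase for the isobutyl member, 10.9 kcal/mol, is lower than that for the 2-furyl member, 18.8 kcal/mol.

And the C1-S9 distance at the transition state, does it go with the barrier here?

In this pair the lower barrier in electronic energy above the reactant at its lowest located minimum at ωB97M-V/def2-TZVP//B3LYP-D3(BJ)/def2-SVP in the gas phase goes with the shorter C1-S9 distance at the transition state.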